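In `C/[N+:7]([O-:5])=[N:2]/C(F)(F)F`, N7 carries a methyl group and the oxygen O5, with a formal positive charge on N7 and a formal negative charge on O5, while N2 carries the trifluoromethyl group. In `CO[CH:8]=[CH2:6]`, C8 bears the methoxy group and C6 is a methylene end. The step as drawn is `C/[N+:7]([O-:5])=[N:2]/C(F)(F)F.CO[CH:8]=[CH2:6]>>CO[C@H:8]1[N:2](C(F)(F)F)[N:7](C)[O:5][CH2:6]1`. The step drawn here, read from left to right, is a 1,3-dipolar cycloaddition of an azoxy compound to an alkene. N2-C8 and O5-C6 are the two new bonds, while N2-N7 and C8-C6 each drop to a single bond. In the product, C8, N2, N7, O5 and C6 make up a ring of five atoms. The transition state is endo, and its reacting atoms form a ring of five atoms.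

How high is the saddle point between these structures? And how many different numbers can stand for that one point? In what follows, barriers are counted from the separated molecules; unless something else is named they are given in electronic energy, in the gas phase, at ωB97M-V/def2-TZVP//B3LYP-D3(BJ)/def2-SVP. The step has a barrier of 23.0 kcal/mol in electronic energy above the separated molecules at ωB97M-V/def2-TZVP//B3LYP-D3(BJ)/def2-SVP in the gas phase.

Zero-point energy is the vibrational energy that every molecule retains in its lowest vibrational state. Once that term is included, the step has a barrier of 23.9 kcal/mol in electronic energy with zero-point energy above the separated molecules at ωB97M-V/def2-TZVP//B3LYP-D3(BJ)/def2-SVP in the gas phase. Going from electronic energy to electronic energy with zero-point energy at B3LYP-D3(BJ)/def2-SVP in the gas phase moves the barrier, counted from the separated molecules, by 0.9 kcal/mol, which counts as about the same. Enthalpy is the next kind of energy, and the step there has a barrier of 23.2 kcal/mol in enthalpy above the separated molecules at ωB97M-V/def2-TZVP//B3LYP-D3(BJ)/def2-SVP in the gas phase.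

Free energy comes next, and the calculation arrives at a barrier of 37.2 kcal/mol in free energy (harmonic, 1 atm) above the separated molecules at ωB97M-V/def2-TZVP//B3LYP-D3(BJ)/def2-SVP in the gas phase. Going from electronic energy to free energy (harmonic, 1 atm) at B3LYP-D3(BJ)/def2-SVP in the gas phase raises the barrier, counted from the separated molecules, by 14.2 kcal/mol. The low modes can be treated in a separate way, which brings a barrier of 37.4 kcal/mol in free energy (low modes after Grimme, 1 atm) above the separated molecules at ωB97M-V/def2-TZVP//B3LYP-D3(BJ)/def2-SVP in the gas phase. The final choice is the standard state. Its other setting brings a barrier of 35.3 kcal/mol in free energy (harmonic, 1 M) above the separated molecules at ωB97M-V/def2-TZVP//B3LYP-D3(BJ)/def2-SVP in the gas phase. The two remaining choices then combine in a barrier of 35.6 kcal/mol in free energy (low modes after Grimme, 1 M) above the separated molecules at ωB97M-V/def2-TZVP//B3LYP-D3(BJ)/def2-SVP in the gas phase.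

Where does the step lead? The step has a reaction energy in electronic energy between the minima at the two ends of the path at B3LYP-D3(BJ)/def2-SVP in the gas phase that comes to -16.9 kcal/mol. It also has a reaction energy in electronic energy between the minima at the two ends of the path at ωB97M-V/def2-TZVP//B3LYP-D3(BJ)/def2-SVP in the gas phase that comes to -22.8 kcal/mol.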